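Two fluorinated groups sit on the reacting frame of this step, `O=[C:7]1[CH:9]=[C:2](C(F)(F)F)[C@H:3]1C(F)F>>O=[C:7]=[CH:9]/[C:2](C(F)(F)F)=[CH:3]/C(F)F`. On the left of the arrow, C7, C9, C2 and C3 make up a four-membered ring, and C7 carries the ketone oxygen. C2 bears the trifluoromethyl group and is joined by a double bond to C9, which carries a hydrogen. C3 bears the difluoromethyl group and one hydrogen; it is the one saturated ring carbon and is drawn as a stereocentre. The trifluoromethyl group therefore stands on an alkene carbon next to C3, and the difluoromethyl group stands on C3 itself, next to the carbonyl carbon C7. Neither fluorinated carbon belongs to the ring.

On the right of the arrow there is no ring. The same four carbons form an open chain, running from C7 through C9 and C2 to C3. Setting the two drawings side by side gives the changes in bonding. C7-C3 breaks, and this is the one connection between carbons that disappears. C7-C9 rises to a double bond, so C7 carries two double bonds, one to oxygen and one to C9, and the chain ends in a ketene. C2-C3 rises to a double bond, and C9-C2 drops to a single bond. Each fluorinated group stays on its carbon, and C9 and C3 each hold one hydrogen on both sides of the arrow. The stereocentre of the reactant has no counterpart in the product, where C3 is a doubly bonded carbon, and the product is drawn as one geometric isomer about that double bond. What remains to ask is how high the saddle point between the closed ring and the open chain lies.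

No structure was relaxed in a solvent: each number there rests on single points at the gas-phase geometries and is set against the gas phase; energies are electronic, at B3LYP-D3(BJ)/def2-SVP, the barrier counted from the minimum at the reactant end of the path; 0.5 kcal/mol or less counts as about the same. In the calculation, the ring opening of this ketone has a barrier of 25.3 kcal/mol in the gas phase. Acetonitrile raises the barrier by 1.3 kcal/mol in the conductor-like model and raises it by 1.7 kcal/mol in SMD. Toluene raises the barrier by 0.7 kcal/mol in the conductor-like model and raises it by 1.1 kcal/mol in SMD. Acetonitrile leaves the barrier 0.6 kcal/mol above where toluene leaves it, both in the conductor-like model. By charge is meant the IAO charge. The labelled atoms are the four ring carbons C7, C9, C2 and C3 as drawn, where C7-C3 breaks, C7-C9 rises to a double bond, C2-C3 rises to a double bond and C9-C2 drops to a single bond. At the transition state the labelled atoms bear 0.19 e more charge, signs aside, than at the reactant end of the path. In every 100 steps computed alike whose labelled atoms bear over 0.10 e more charge, signs aside, at the transition state, acetonitrile in the conductor-like model lowers the barrier in 64, raises it in 16 and leaves it about the same in 20: this step belongs to the 16 with the higher barrier; in SMD acetonitrile raises this step's barrier.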